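In `O=[C:4]=[CH:3]Br.CC(C)(C)OC[CH:6]=[O:9]>>CC(C)(C)OC[C@@H:6]1[C@@H:3](Br)[C:4](=O)[O:9]1`, the groups on and next to the reacting atoms can be read straight off the drawing. On the ketene side, `O=[C:4]=[CH:3]Br`, C3 carries one bromine and one hydrogen, and C4 is joined to C3 and to its own oxygen by two double bonds, with no hydrogen on it. On the aldehyde side, `CC(C)(C)OC[CH:6]=[O:9]`, C6 carries one hydrogen and a methylene group, and O9 is the aldehyde oxygen, double-bonded to C6 with nothing else attached. The methylene group is joined to an ether oxygen, and that oxygen carries a tert-butyl group, so the ether oxygen stands two bonds from C6 and the central carbon of the tert-butyl group three. The bromine stays on C3 and the tert-butoxymethyl chain stays on C6 from start to finish; neither takes part in the bond changes.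

The product is `CC(C)(C)OC[C@@H:6]1[C@@H:3](Br)[C:4](=O)[O:9]1`. Two bonds form, and no bond breaks. The new bond C3-C6 joins the ketene carbon that holds the bromine to the aldehyde carbon. The new bond C4-O9 joins the other ketene carbon to the aldehyde oxygen. C3-C4 drops to a single bond, C6-O9 drops to a single bond, and the oxygen on C4 keeps its double bond as a lactone carbonyl. The two partners thus close a four-membered lactone ring of three carbons and one oxygen. Going round it, O9 is bonded to C4, C4 to C3, C3 to C6 and C6 back to O9. C3 now carries bromine, hydrogen and two ring neighbours, and C6 carries the chain, hydrogen and two ring neighbours, so the bromine and the chain end up on neighbouring ring atoms, and the product is drawn with both centres defined.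

No structure was relaxed in a solvent: each number there rests on single points at the gas-phase geometries and is set against the gas phase; energies are electronic, at B3LYP-D3(BJ)/def2-SVP, the barrier counted from the complex of the two partners; 0.5 kcal/mol or less counts as about the same. The calculation gives this step a barrier of 21.5 kcal/mol in the gas phase. The conductor-like model lowers the barrier by 3.5 kcal/mol in acetonitrile and lowers it by 1.8 kcal/mol in toluene. SMD lowers the barrier by 4.2 kcal/mol in acetonitrile and lowers it by 2.0 kcal/mol in toluene. For acetonitrile SMD leaves the barrier 0.7 kcal/mol below the conductor-like model's, the larger of the two gaps between the models. Charges are IAO charges. The labelled atoms are C3 and C4 of the ketene and C6 and O9 of the aldehyde as drawn, and at them C3-C6 and C4-O9 form, and C3-C4 and C6-O9 drop to single bonds. The labelled atoms bear 0.13 e less charge, whatever its sign, at the transition state than at the reactant end of the path. Of every 100 steps computed alike whose labelled atoms bear over 0.10 e less charge, signs aside, at the transition state, acetonitrile in the conductor-like model lowers the barrier in 31, leaves it about the same in 36 and raises it in 33: this step is one of the 31 with the lower barrier; in SMD acetonitrile lowers this step's barrier.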